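Student: Which bonds have to be made and which have to be broken to get from the left side to the right side of `O=C(c1cccc[c:6]1-[c:2]1[n:3][o:9][c:8](=O)[o:1]1)C(F)(F)F>>O=C(c1cccc[c:6]1[N:3]=[C:2]=[O:1])C(F)(F)F.O=[C:8]=[O:9]`?

Tutor: One bond has to be made, C6-N3, and three have to be broken: C6-C2, N3-O9 and C8-O1. The step drawn here, read from left to right, is a loss of carbon dioxide from a dioxazolone to an isocyanate (the Lossen type). On the left stands a single molecule, a benzene ring with substituents on two neighbouring ring carbons. One of these carbons is C6, and it bears the dioxazolone through C2. The other bears a trifluoroacetyl group, a ketone carbonyl whose carbon also carries the trifluoromethyl group. The dioxazolone is a five-membered ring with two oxygens and one nitrogen among its atoms. Its atoms run C2, N3, O9, C8, O1 and back to C2, and C8 carries a carbonyl oxygen outside the ring. C2 is bonded to C6, N3 and O1, while N3 has just its two ring neighbours. On the right stand two separate molecules. One is the aryl isocyanate, a benzene ring with the isocyanate group on C6 and the trifluoroacetyl group on the neighbouring carbon. C6 passes from C2 to N3, which gives the chain C6, N3, C2, O1 with a double bond on each side of C2. C2-O1 rises to a double bond, and O1 is the end atom of that chain. The other molecule is carbon dioxide, built from C8, its carbonyl oxygen and O9. O9-C8 rises to a double bond. Electronic energies in the gas phase are used throughout; the two levels differ in how the energy is computed, not in the structures: the geometries are those of B3LYP-D3(BJ)/def2-SVP; by reaction energy is meant the difference between the separate, relaxed molecules of the two sides. This step's reaction energy is -44.9 kcal/mol at M06-2X/def2-TZVP and -42.4 kcal/mol at ωB97M-V/def2-TZVP; that is a shift of +2.5 kcal/mol. Within the class, over 256 counted steps, the shift has a median of +1.6 kcal/mol, eight of ten from +1.4 kcal/mol to +1.9 kcal/mol; among those counted, this step lies over that span. On a further step of the class, the class's rule gives that step's reaction energy at ωB97M-V/def2-TZVP as the one at M06-2X/def2-TZVP plus 1.6 kcal/mol, usually to within 0.3 kcal/mol, as far as that span reaches from the median; it is the shift's spread that the margin measures: how near either level comes to the true value is another matter. Applied to this step, the rule turns -44.9 kcal/mol into -43.3 kcal/mol (plus 1.6 kcal/mol), where ωB97M-V/def2-TZVP gives -42.4 kcal/mol, a gap of 0.9 kcal/mol, outside the margin.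

How often such an estimate holds was counted on some computed cases of the class; for further cases it may hold less often.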